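In the step `C=[C:5](C)[CH:1]=O.C[CH2:8]C>>C[CH:8](C)[CH:1]=O.C=[CH:5]C`, which bonds change, and how high is its barrier?

Begin with what is attached to the reacting atoms in the two starting molecules, `C=[C:5](C)[CH:1]=O` and `C[CH2:8]C`, both neutral as drawn. One is methacrolein: C1 is its aldehyde carbon, bearing a doubly bonded oxygen and one hydrogen, and C1 is bonded to C5. Besides C1, C5 bears a methyl group and a methylene end, joined to C5 by a double bond. The other is propane: C8 is its central carbon, bearing two methyl groups, the hydrogen H8 and one further hydrogen. A class here gathers steps in which the same bonds change; in this step a carbon-carbon bond forms, a carbon-hydrogen bond forms, a carbon-carbon bond breaks and a carbon-hydrogen bond breaks; its fellow members are steps that start from two molecules, from a public data set, recomputed here. Of a structure only the changing bonds, and which of them have an atom in common, decide on membership; 10 non-hydrogen atoms is the largest member's size.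

Now take the same changes by their labels. The C5-C1 bond breaks, which parts the aldehyde group from C5. The C8-H8 bond breaks as well, which takes H8 off the central carbon of propane. The new bond C8-C1 forms, and the new bond H8-C5 forms. At the saddle point, C1, C5, H8 and C8 are the four atoms of one ring: three carbons and a hydrogen. The products are `C[CH:8](C)[CH:1]=O`, isobutyraldehyde, in which C8 now bears the aldehyde carbon C1, and `C=[CH:5]C`, propene, in which C5 now bears the former H8.

Measured from the separated molecules, the two barriers share one level, B3LYP-D3(BJ)/def2-SVP, which also gave geometries and harmonic frequencies; each gas counts as ideal, 1 atm, 298.15 K; in this class two molecules meet at the saddle point. A Gibbs free energy of activation adds to the electronic barrier the changes in zero-point energy, thermal enthalpy and, times minus the temperature, entropy. This step has an electronic barrier of 81.9 kcal/mol; in free energy it stands at 90.7 kcal/mol: a correction of +8.8 kcal/mol. At the saddle point the two partners travel and tumble as one body; the free motion that is lost shows in the entropy term, +11.1 kcal/mol by itself. 85 steps counted for the class: a median correction of +9.8 kcal/mol, four in five between +8.4 kcal/mol and +11.1 kcal/mol; this step's correction lies inside that range. On a further step of the class add 9.8 kcal/mol to the electronic barrier and keep a margin of 1.4 kcal/mol: that held in at least four of five counted steps. Tried on this step: 81.9 kcal/mol and 9.8 kcal/mol add up to 91.7 kcal/mol; the calculation gives 90.7 kcal/mol: 1.0 kcal/mol off, inside the margin.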